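`C[C:8](=[CH2:2])[NH:3]N.[O:1]=[CH2:4]`

Two bonds have to form in this step, C2-O1 and C4-H3, and one has to break, N3-H3. The partners are `[CH2:2]=[C:8](C)[NH:3]N`, which carries H3 on N3 and the methylene end C2 on C8, and `[CH2:4]=[O:1]`, which brings O1 and C4. C8-N3 rises to a double bond, while C2-C8 and C4-O1 each drop to a single bond, and the step ends in `[CH3:4][O:1][CH2:2]/[C:8](C)=[N:3]/N`, where a methoxy group stands on C2. At the saddle point the reacting atoms O1, C2, C8, N3, H3 and C4 form a ring of six atoms. That saddle point and the minima on both sides were optimised at B3LYP-D3(BJ)/def2-SVP, and each other level discussed here is a single point on those geometries.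

Two questions are open for this one case. How high is the barrier at the level of the geometry, and what do the single points give for the same structures? Energies are given in electronic energy at B3LYP-D3(BJ)/def2-SVP in the gas phase, unless something else is named, and a barrier is counted from the separated molecules. For the level of the geometry, the calculation gives a 32.0 kcal/mol barrier in electronic energy above the separated molecules at B3LYP-D3(BJ)/def2-SVP in the gas phase.

The first of the single points yields a 36.3 kcal/mol barrier in electronic energy above the separated molecules at B3LYP/def2-SVP//B3LYP-D3(BJ)/def2-SVP in the gas phase. The second of them yields a 42.5 kcal/mol barrier in electronic energy above the separated molecules at ωB97M-V/def2-TZVP//B3LYP-D3(BJ)/def2-SVP in the gas phase.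

How large is each shift against the level of the geometry? The dispersion term comes first, and for this saddle point, at B3LYP-D3(BJ)/def2-SVP, in electronic energy, the D3(BJ) dispersion term lowers the barrier, counted from the separated molecules, by 4.3 kcal/mol. The remaining single point is then set beside the same reference: going from B3LYP-D3(BJ)/def2-SVP to ωB97M-V/def2-TZVP//B3LYP-D3(BJ)/def2-SVP, in electronic energy in the gas phase, raises the barrier, counted from the separated molecules, by 10.5 kcal/mol.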